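How high is the climb to join a carbon that carries a tert-butyl group to a methylene end that has a trifluoromethyl group right next to it? The step as drawn is `CC(C)(C)/[CH:3]=[CH:4]/[C:5](=[OH+])[C:7](C(F)(F)F)=[CH2:9]>>CC(C)(C)[C@H:3]1[CH2:9][C+:7](C(F)(F)F)[C:5](O)=[CH:4]1`. As drawn, from left to right, this step is a Nazarov cyclisation.

Reading along the chain, C3 holds the tert-butyl group and a double bond to C4. C4 is joined to C5, and C5 carries the protonated carbonyl oxygen, where the positive charge is drawn. C5 is joined in turn to C7, which holds the trifluoromethyl group and a double bond to the methylene end, C9.

One new bond has to be made: C9-C3 forms. Nothing is drawn as breaking outright, but C9-C7 drops to a single bond, C4-C3 drops to a single bond, and C4-C5 rises to a double bond. The product holds a five-membered ring. In that ring the oxygen is a hydroxyl group on C5, and the positive charge is drawn on C7, the carbon with the trifluoromethyl group.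

That drawing leaves a few things open for anyone planning around this step. How close do C9 and C3 get at the top of the path? How much of the two old double bonds is left there? Does either end of the new bond pick up charge?

The charges are IAO charges and the bond orders are of Wiberg's kind, in the IAO basis, at B3LYP-D3(BJ)/def2-SVP. The optimised saddle point has a C9-C3 distance of 2.02 Å at the transition state and a bond order of 0.47 for C9-C3. For scale, the closed ring has a C9-C3 distance of 1.53 Å at the product end of the path. C9-C3 has covered 46% of the way to its product bond order at the transition state.

Now the two old double bonds: the saddle point carries a bond order of 1.39 for C9-C7 and a bond order of 1.34 for C4-C3. The link between C7 and C5, a single line in both drawings, shows a bond order of 1.29 for C7-C5.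

On the charges, the methylene end has a charge of -0.17 e on C9 at the reactant end of the path and a charge of -0.19 e on C9 at the transition state. Its partner has a charge of 0.05 e on C3 at the reactant end of the path and a charge of -0.01 e on C3 at the transition state.

Where between reactant and product does this point lie? The transition state is central, and the path has a single stage.

That leaves the price of the step and where it ends. Unless something else is named, an energy here is a free energy (harmonic, 1 atm) at ωB97X-D/def2-TZVP on geometries from B3LYP-D3(BJ)/def2-SVP in the gas phase, and a barrier is counted from the minimum at the reactant end of the path. The calculation gives a barrier of 20.1 kcal/mol in free energy (harmonic, 1 atm) above the minimum at the reactant end of the path at ωB97X-D/def2-TZVP//B3LYP-D3(BJ)/def2-SVP in the gas phase for this step. The path finishes with a 2.4 kcal/mol reaction energy in free energy (harmonic, 1 atm) between the minima at the two ends of the path at ωB97X-D/def2-TZVP//B3LYP-D3(BJ)/def2-SVP in the gas phase.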